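`[H]/N=[C:7](\C)[CH:4](C)[C-:5]=[NH2+:2]`

Look with me at what sits on the reacting atoms: C7 carries a methyl group and an imine nitrogen with its hydrogen, its neighbour C4 carries a methyl group and one hydrogen, and C5, next to C4, carries a nitrogen, N2, with two hydrogens: `[H]/N=[C:7](\C)[CH:4](C)[C-:5]=[NH2+:2]>>[H]/N=[C:7](C)/[C:5]([NH2:2])=[CH:4]/C`. In this step, as in every member of its class, a carbon-carbon bond forms, a carbon-carbon bond breaks, a carbon-carbon single bond becomes a double bond and a carbon-nitrogen double bond becomes a single bond; the members are steps that start from one molecule, all from a public data set and recomputed here. Membership goes by the changing bonds and by which of them share an atom, not by what else the molecule bears; the largest member has 9 non-hydrogen atoms.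

What is the reactant, then? You have one open chain, in which C4 stands between C7 and C5. C5 ends that chain, bound to C4 and, by a double bond, to N2. C5 bears a formal negative charge and N2 a formal positive charge. Which bonds change? C7 changes its partner: the new bond C5-C7 forms and C7-C4 breaks. C5-N2 drops to a single bond, and C5-C4 rises to a double bond. And at the saddle point? There, C4, C5 and C7 form a three-membered ring, and N2 lies outside it. What is new in the product, `[H]/N=[C:7](C)/[C:5]([NH2:2])=[CH:4]/C`? It is neutral, and you now find an amino group and the imine carbon C7 both on C5, while C4 bears its methyl group and hydrogen at the new double bond.

In this class one molecule passes through the saddle point; level, geometries and harmonic frequencies: B3LYP-D3(BJ)/def2-SVP, gas phase; both barriers count from the minimum at the reactant end of the path. Vibrations keep half a quantum each even at absolute zero: the zero-point energy; its change on the way to the saddle point goes into the barrier. With zero-point energy the barrier of this step reads 26.6 kcal/mol, in electronic energy 28.1 kcal/mol: they differ by the correction, -1.5 kcal/mol. 114 of this class's steps give a median correction of -1.7 kcal/mol; their middle four fifths span -2.2 kcal/mol to -1.3 kcal/mol; the step told here lies inside that range. On a further step of the class take 1.7 kcal/mol off the electronic barrier and keep a margin of 0.5 kcal/mol: that held in at least four of five counted steps. On this step the rule predicts 26.4 kcal/mol, the calculation finds 26.6 kcal/mol, 0.2 kcal/mol away, inside the margin.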